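One bond has to be made and one has to be broken in `COC(=O)C[N+:2]([B-:8](Cl)(Cl)[CH2:3][CH:1]=[CH2:9])=[CH2:7]>>COC(=O)C[N:2]([B:8](Cl)Cl)[CH2:7][CH2:9][CH:1]=[CH2:3]`: C9-C7 forms and C3-B8 breaks. As drawn, from left to right, this step is a transfer of the allyl group from boron to the imine carbon within the adduct of an allylborane with an imine, over a ring of six, giving an aminoborane.

The drawing can be read atom by atom. B8 carries two chlorine atoms, the allyl chain through C3, and N2, and it bears the formal negative charge. N2 bears the formal positive charge, is joined by a double bond to the methylene carbon C7, and also holds the methylene arm that ends in the methyl ester. The allyl chain runs from C3 through C1 to the terminal carbon C9, with its double bond drawn between C1 and C9. In the drawn product both formal charges are gone. Boron still holds its two chlorine atoms and N2, while N2 holds C7 and the ester arm, and C7 now carries the chain through C9. Beside the two bonds named, C9-C1 drops to a single bond, C1-C3 rises to a double bond, and N2-C7 drops to a single bond. The chain is thus attached through the other end: C9 is the carbon bonded to C7, so C3 becomes the terminal carbon. The atoms C7, N2, B8, C3, C1 and C9 are those of the ring, and at the transition state they lie in a chair.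

The drawing leaves open how the changes are spaced along the path and how high the climb is. Throughout, the level is B3LYP-D3(BJ)/def2-SVP in the gas phase, the energies are given in electronic energy and a barrier is counted from the minimum at the reactant end of the path, unless something else is named. The bond orders are of Wiberg's kind, in the IAO basis.

Where does the transition state lie? The transition state comes at 34% of the stretch of the path in which the bonds change. How far along are the two bonds at the saddle point? Early or late is judged here by the bond orders: on average the two forming and breaking bonds have come 31% of their way at the transition state (early under 40%, late over 60%), which makes it early; the place on the way, in per cent of the stretch, is a second measure. Look next at C9-C7 and C3-B8. Once 34% of the stretch of the path in which the bonds change lies behind, the electronic energy at B3LYP-D3(BJ)/def2-SVP in the gas phase has come to 3.5 kcal/mol above the minimum at the reactant end of the path; C9-C7 measures 2.07 Å (bond order 0.45), C3-B8 measures 1.75 Å (0.70). The climb to the transition state comes out as a barrier of 3.5 kcal/mol in electronic energy above the minimum at the reactant end of the path at B3LYP-D3(BJ)/def2-SVP in the gas phase. Beside it stands a barrier of 6.4 kcal/mol in electronic energy above the minimum at the reactant end of the path at ωB97M-V/def2-TZVP//B3LYP-D3(BJ)/def2-SVP in the gas phase.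

Which of the two bonds has come further at the transition state? At the transition state, C9-C7 is further along than C3-B8. And do the bonds change together or one after the other? Along the path C9-C7 changes before C3-B8. In numbers, C9-C7 reaches half of its change at 39% of the stretch of the path in which the bonds change, and C3-B8 reaches half of its change at 57% of that stretch. The path runs in one stage.

C3-B8 and C9-C7 are the two bonds to read once more. Once 96% of the stretch of the path in which the bonds change lies behind, the electronic energy at B3LYP-D3(BJ)/def2-SVP in the gas phase has come to 16.7 kcal/mol below the minimum at the reactant end of the path; C9-C7 measures 1.56 Å (bond order 0.96), C3-B8 measures 2.59 Å (0.09). The path goes on beyond the point at 96% of that stretch: the energy there is still 6.2 kcal/mol above the minimum at the product end of the path. The step as a whole has a reaction energy that comes to -22.9 kcal/mol in electronic energy between the minima at the two ends of the path at B3LYP-D3(BJ)/def2-SVP in the gas phase.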